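The forecaster thought first of a formyl group that would shift from carbon to nitrogen while a small ring closes. I start from the same drawing, `[H]/[N:1]=[C:6](/C[CH2:7][CH:4]=O)OC`. N1 is doubly bonded to C6. C6 carries a methoxy group and a chain of two methylene carbons. The second of these is C7, and C7 holds the aldehyde carbon C4. The product is `CO[C:6]1([NH:1][CH:4]=O)C[CH2:7]1`. There C4 sits on N1, and C6 belongs to a three-membered carbon ring.

I list what has to happen. C4-N1 forms. C7-C4 breaks. C7-C6 forms, and that closes the small ring. The reacting atoms N1, C6, C7 and C4 make a ring of four atoms at the transition state.

Now the reasoning from the structures alone. The forecaster reasoned that a four-membered array would be costly, and that building a three-membered ring would add to the cost. It thought the nitrogen could act as a nucleophile toward the aldehyde carbon. It reasoned that the methoxy group would steady positive character at C6 as C7 comes over. To the forecaster this help would be only partial, so the barrier was expected to stay large. The forecaster reasoned that the attack of nitrogen would run in front, so the new bond to nitrogen should be fairly advanced at the saddle point. The breaking carbon-carbon bond was expected to be stretched but still partly intact. The forecaster judged that amide formation and the small ring would roughly cancel in energy, and it concluded that the transition state would lie midway between the two ends.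

I go to the geometry. I take the new bond to nitrogen and ask how close the two atoms are. The optimised saddle point has a C4-N1 distance of 1.53 Å at the transition state. The forecast of 1.85 Å for C4-N1 was 0.32 Å too long. For scale, the same pair ends with a C4-N1 distance of 1.37 Å at the product end of the path.

Next, the bond that must go. It starts with a C7-C4 distance of 1.52 Å at the reactant end of the path. At the top of the path I find a C7-C4 distance of 2.30 Å at the transition state. On this length, the forecast of 2.05 Å for C7-C4 was 0.25 Å too short.

The ring closure remains. The structure shows a C7-C6 distance of 2.11 Å.

How far have the bonds come? I need a measure: the bond orders are of Wiberg's kind, in the IAO basis and the charges are IAO charges, at B3LYP-D3(BJ)/def2-SVP. By that measure, C4-N1 stands at 69% of its change in bond order at the transition state. Then C7-C4 stands at 67% of its change in bond order. And C7-C6 stands at 28% of its change in bond order. Over all of them, the three forming and breaking bonds have made 55% of their change in bond order on average. As for where the saddle point lies: the blind forecast that the transition state would be central holds: the saddle point is central.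

Now the height. A convention before any energy: what follows is electronic energy at ωB97M-V/def2-TZVP on geometries from B3LYP-D3(BJ)/def2-SVP in the gas phase wherever nothing else is named, with each barrier counted from the minimum at the reactant end of the path. The climb comes out as a 69.6 kcal/mol barrier in electronic energy above the minimum at the reactant end of the path at ωB97M-V/def2-TZVP//B3LYP-D3(BJ)/def2-SVP in the gas phase. The blind forecast of 47.0 kcal/mol for the barrier in electronic energy above the minimum at the reactant end of the path at ωB97M-V/def2-TZVP//B3LYP-D3(BJ)/def2-SVP in the gas phase was 22.6 kcal/mol too low.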